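The forecaster could see the drawn structures, the four bonds that change, and the method to be used. It could see no energy, no distance and no geometry of the saddle point.

The drawings themselves are quickly read. The reactant is `C[C:6](C)(O[C:2](=O)[NH2:5])[C:8]#N`. C6 is a carbon with four substituents: two methyl groups, the cyano carbon C8 and an oxygen. That oxygen is bonded to the carbonyl carbon C2, and C2 bears the amino nitrogen N5. The products are `C[C:6]1(C)O[C:2]1=O`, a ring of three atoms made of C6, the oxygen and C2, and `N#[C:8][NH2:5]`, in which the cyano carbon is bonded to the amino nitrogen. Between the two drawings C6-C2 forms and N5-C8 forms. C6-C8 breaks and C2-N5 breaks. The four reacting atoms C6, C2, N5 and C8 make up a ring of four at the transition state.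

From these drawings the forecaster reasoned toward a very demanding step. It reasoned that the three-membered product would be costly to make. It thought that C6 would give poor support to a departing cyano group. In the forecaster's view the amino nitrogen shares its lone pair with the carbonyl group, so it should attack the cyano carbon only reluctantly. The forecaster concluded that the reaction should cost a good deal of energy overall, and that the transition state should therefore look like the products. The forecaster expected C2-N5 to be strongly stretched at that point. It expected N5-C8 to be partly made there, though at a distance beyond that of a finished bond.

Now the geometry of the saddle point. The calculation gives C6-C2 at 1.87 Å and N5-C8 at 1.43 Å and C6-C8 at 2.16 Å and C2-N5 at 1.75 Å at the transition state.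

Distances alone leave open how much bonding each contact carries. For that a definition is needed: the bond orders are of Wiberg's kind, in the IAO basis and the charges are IAO charges, at B3LYP-D3(BJ)/def2-SVP on the data set's geometries. On the two forming bonds the calculation finds that the bond order of C6-C2 at the transition state, 0.34, is smaller than that of N5-C8, 0.95. On the two breaking bonds it finds that the bond order of C2-N5 at the transition state, 0.53, is larger than that of C6-C8, 0.28. Set against reactant and product, N5-C8 has made 78% of its change in bond order at the transition state, and C6-C2 has made 37% of its change in bond order. For the breaking pair, C6-C8 has made 72% of its change in bond order, and C2-N5 has made 55% of its change in bond order. For the whole set, on average the four forming and breaking bonds stand at 61% of their change in bond order.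

The charges show how the four atoms of the ring are polarised. The calculation gives C2 with a charge of 0.59 e and N5 with a charge of -0.33 e. Next to them stand C6 with a charge of 0.04 e and C8 with a charge of 0.16 e.

What remains is the cost of all this. A word on conventions: what follows is electronic energy at B3LYP-D3/TZVP in the gas phase wherever nothing else is named, with each barrier counted from the reactant as the data set optimised it on its own. The saddle point and the energies, at B3LYP-D3/TZVP, come from the RGD1 data set, which assigned the saddle point to this reaction with a trained classifier and reports no path followed from it at a DFT level; ours, on the data set's geometries, are the bond orders and charges, at B3LYP-D3(BJ)/def2-SVP. For the forward step the calculation gives a barrier in electronic energy at B3LYP-D3/TZVP in the gas phase (above the reactant as the data set optimised it on its own) that comes to 112.0 kcal/mol. For the balance between the two sides it gives a reaction energy of 46.7 kcal/mol in electronic energy at B3LYP-D3/TZVP in the gas phase (between the molecules of the two sides, each as the data set optimised it on its own). For the way back it gives a 65.3 kcal/mol reverse barrier in electronic energy at B3LYP-D3/TZVP in the gas phase (above the separate products, each as the data set optimised it on its own).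

The verdicts can now be set down item by item. On the height of the barrier: the blind forecast of 70.0 kcal/mol for the barrier in electronic energy at B3LYP-D3/TZVP in the gas phase (above the reactant as the data set optimised it on its own) came out 42.0 kcal/mol too low. On the position of the transition state: the blind forecast that the transition state would be late holds: the transition state is late. On the bond from the amino nitrogen to the cyano carbon: the blind forecast of 1.85 Å for N5-C8 at the transition state came out 0.42 Å too long. On the bond from the carbonyl carbon to the amino nitrogen: the forecast of 1.95 Å for C2-N5 came out 0.20 Å too long.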